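The bonds to make and break are in plain view in `C/[N:7]=[C:3](C)/[CH:8]=[C:6](/C)[O:4][C:5](=O)c1ccncc1>>C[N:7](/[C:3](C)=[CH:8]\[C:6](C)=[O:4])[C:5](=O)c1ccncc1`: N7-C5 forms and O4-C5 breaks. C5 is the carbonyl carbon that carries the pyridine ring. It starts bonded to O4 and ends bonded to N7, the nitrogen with the methyl group. The chain between those two atoms has to reorganise as well: C3-C8 rises to a double bond, C6-O4 rises to a double bond, N7-C3 drops to a single bond and C8-C6 drops to a single bond.

As drawn, from left to right, this step is a 1,5-shift of an acyl group from oxygen to nitrogen.

The saddle point and the minima on both sides were optimised at B3LYP-D3(BJ)/def2-SVP, and each of the other levels is a single point on those geometries. As a chemist planning around this step, I have two questions. How high is the barrier to moving the acyl group? And how far does that number differ from level to level on the same structures?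

What follows is electronic energy at B3LYP-D3(BJ)/def2-SVP in the gas phase wherever nothing else is named, with each barrier counted from the reactant at its lowest located minimum. For the acyl move, the calculation gives a 5.2 kcal/mol barrier in electronic energy above the reactant at its lowest located minimum at B3LYP-D3(BJ)/def2-SVP in the gas phase. Two of the other levels share the functional of the geometry's level and swap the basis set. One of them puts the step at a 5.8 kcal/mol barrier in electronic energy above the reactant at its lowest located minimum at B3LYP-D3(BJ)/6-31G(d)//B3LYP-D3(BJ)/def2-SVP in the gas phase. The other comes to a 5.9 kcal/mol barrier in electronic energy above the reactant at its lowest located minimum at B3LYP-D3(BJ)/def2-TZVP//B3LYP-D3(BJ)/def2-SVP in the gas phase. Two further levels bring in another functional. Here the step has a 6.7 kcal/mol barrier in electronic energy above the reactant at its lowest located minimum at M06-2X/def2-TZVP//B3LYP-D3(BJ)/def2-SVP in the gas phase. The remaining level shows a 3.0 kcal/mol barrier in electronic energy above the reactant at its lowest located minimum at PBE0-D3(BJ)/def2-SVP//B3LYP-D3(BJ)/def2-SVP in the gas phase.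

Now the two ends of the step, the amide product set against the ester reactant. The starting figure is a reaction energy of -10.8 kcal/mol in electronic energy between the separate, relaxed molecules of the two sides at B3LYP-D3(BJ)/def2-SVP in the gas phase. With the two swapped basis sets, the step has a reaction energy of -9.8 kcal/mol in electronic energy between the separate, relaxed molecules of the two sides at B3LYP-D3(BJ)/6-31G(d)//B3LYP-D3(BJ)/def2-SVP in the gas phase, and then a reaction energy of -10.1 kcal/mol in electronic energy between the separate, relaxed molecules of the two sides at B3LYP-D3(BJ)/def2-TZVP//B3LYP-D3(BJ)/def2-SVP in the gas phase. With the two other functionals, the calculation has a reaction energy of -8.7 kcal/mol in electronic energy between the separate, relaxed molecules of the two sides at M06-2X/def2-TZVP//B3LYP-D3(BJ)/def2-SVP in the gas phase, and then a reaction energy of -11.5 kcal/mol in electronic energy between the separate, relaxed molecules of the two sides at PBE0-D3(BJ)/def2-SVP//B3LYP-D3(BJ)/def2-SVP in the gas phase.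

Back to the barrier, with each level set against the level of the geometry, in the same order. The basis sets come up in turn. Going from B3LYP-D3(BJ)/def2-SVP to B3LYP-D3(BJ)/6-31G(d)//B3LYP-D3(BJ)/def2-SVP, in electronic energy in the gas phase, moves the barrier, counted from the reactant at its lowest located minimum, by 0.6 kcal/mol, which counts as about the same. For the second basis set, going from B3LYP-D3(BJ)/def2-SVP to B3LYP-D3(BJ)/def2-TZVP//B3LYP-D3(BJ)/def2-SVP, in electronic energy in the gas phase, moves the barrier, counted from the reactant at its lowest located minimum, by 0.7 kcal/mol, which counts as about the same. Then comes a change of both functional and basis set: going from B3LYP-D3(BJ)/def2-SVP to M06-2X/def2-TZVP//B3LYP-D3(BJ)/def2-SVP, in electronic energy in the gas phase, raises the barrier, counted from the reactant at its lowest located minimum, by 1.6 kcal/mol. The closing case is a change of functional on the same basis set: going from B3LYP-D3(BJ)/def2-SVP to PBE0-D3(BJ)/def2-SVP//B3LYP-D3(BJ)/def2-SVP, in electronic energy in the gas phase, lowers the barrier, counted from the reactant at its lowest located minimum, by 2.2 kcal/mol.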